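`C[Si](C)(C)C[C:2](/[CH:5]=[N:8]/C)=[N+:1]=[N-:3]>>C[Si](C)(C)C[c:2]1[cH:5][n:8](C)[n:3][n:1]1`

`C/[N:8]=[CH:5]/[CH:2]=[N+:1]=[N-:3]>>C[n:8]1[cH:5][cH:2][n:1][n:3]1`

Read from left to right, both reactions drawn here are of one class: each is a ring closure of an alpha-diazoimine to a 1,2,3-triazole.

The single change between the two structures is the group on C2: the (trimethylsilyl)methyl member carries a (trimethylsilyl)methyl group there, and the hydrogen member carries a hydrogen atom. Each reactant is an open chain of five atoms, N3, N1, C2, C5 and N8, with a methyl group on N8. C2 bears the diazo group, in which N1 is bonded to C2 and carries the formal positive charge, while the terminal N3 carries the formal negative charge. C5 bears one hydrogen and is joined by a double bond to N8, the imine nitrogen. In both reactions one new bond forms, N8-N3, which joins the two ends of the chain, and no bond breaks as drawn. N8-C5 and C2-N1 drop to single bonds, and C5-C2 rises to a double bond. The group that differs sits on neither end of the new bond: C2 is bonded to C5 and N1, and these two are bonded to N8 and N3 respectively. Each product is a neutral five-membered ring of two carbon and three nitrogen atoms, a triazole with a methyl group on one ring nitrogen and, in the (trimethylsilyl)methyl member, its group on a ring carbon.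

Every barrier below is an electronic energy in the gas phase; either member's barrier starts from the reactant at its lowest located minimum; two barriers that lie 1.0 kcal/mol or less apart count as too close to call; the energies at both levels rest on the geometries optimised at B3LYP-D3(BJ)/def2-SVP.

At B3LYP-D3(BJ)/def2-SVP the calculation gives 11.0 kcal/mol for the (trimethylsilyl)methyl member and 7.9 kcal/mol for the hydrogen member: the two lie 3.1 kcal/mol apart, and the hydrogen member has the lower barrier.

The (trimethylsilyl)methyl member's barrier stands at 11.6 kcal/mol and the hydrogen member's at 9.1 kcal/mol at B3LYP-D3(BJ)/def2-TZVP; between the two lies a gap of 2.5 kcal/mol, the hydrogen member being the lower.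

Set against B3LYP-D3(BJ)/def2-SVP, B3LYP-D3(BJ)/def2-TZVP moves the (trimethylsilyl)methyl member's barrier by +0.6 kcal/mol and the hydrogen member's by +1.2 kcal/mol; the gap, the hydrogen member's barrier less the (trimethylsilyl)methyl member's, goes from -3.1 kcal/mol to -2.5 kcal/mol: a move of 0.6 kcal/mol.

For the 31 pairs counted in this class, which 31 reactions make up, a gap moves by 0.2 kcal/mol in the median where a barrier moves by 1.2 kcal/mol (sizes alone), and by 0.7 kcal/mol or less in eight pairs of ten; of the 18 pairs whose gap is called at B3LYP-D3(BJ)/def2-SVP, the order is kept at B3LYP-D3(BJ)/def2-TZVP by 15, turned round by none and too close to call for 3; this pair is one of those counted.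

When a further pair of the class is taken up, the gap at B3LYP-D3(BJ)/def2-SVP carries over to B3LYP-D3(BJ)/def2-TZVP as it is, within 0.7 kcal/mol in eight cases of ten; a single barrier is another matter: its median move, 1.2 kcal/mol, is at least twice the gap's, 0.2 kcal/mol; none of these numbers says how accurate either level is.

This pair's own move of the gap, 0.6 kcal/mol, lies within the 0.7 kcal/mol of eight in ten; and the order stands: the lower barrier is the hydrogen member's at B3LYP-D3(BJ)/def2-SVP and at B3LYP-D3(BJ)/def2-TZVP.

How often such an estimate holds was counted on some computed cases of the class; for further cases it may hold less often.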